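The groups on and next to the reacting atoms can be read from the reaction as drawn: `CC(C)C[C-:4]([CH:9]=[CH2:6])[N+:3](C)=[CH2:1]>>CC(C)C[C:4]1=[CH:9][CH2:6][CH2:1][N:3]1C`. As drawn, from left to right, this step is a 1,5-electrocyclisation of a C-vinyl azomethine ylide.

The reactant holds an open chain of five atoms, C6, C9, C4, N3 and C1, with N3 as its one nitrogen. At one end stands C6, a terminal methylene carbon joined by a double bond to C9. C9 carries one hydrogen and links this vinyl group to C4. C4 stands in the middle of the chain, bears the formal negative charge and has no hydrogen. Its three neighbours are C9, N3 and the methylene carbon of an isobutyl group, which branches at the next carbon along into two methyl groups. N3 bears the formal positive charge and a methyl group, and a double bond joins it to C1. C1 is the other terminal methylene carbon, with two hydrogens and no substituent. Both ends of the chain are thus unsubstituted, and the isobutyl group on C4 and the methyl group on N3 are the only substituents along it.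

C1-C6 forms, the one new bond of the step, and no bond breaks outright. Three bonds change order as drawn: C4-C9 rises to a double bond, N3-C1 drops to a single bond, and C9-C6 drops to a single bond. No hydrogen moves between atoms. The product `CC(C)C[C:4]1=[CH:9][CH2:6][CH2:1][N:3]1C` has a new five-membered ring of N3, C1, C6, C9 and C4, with the ring's carbon-carbon double bond at C4-C9. C4 now bears the isobutyl group on a neutral ring carbon, and N3 is a neutral nitrogen bearing the methyl group.

Counted from the reactant at its lowest located minimum: electronic energies, gas phase, geometries from B3LYP-D3(BJ)/def2-SVP throughout. This step's barrier is 11.7 kcal/mol at B3LYP-D3(BJ)/def2-SVP and 12.3 kcal/mol at B3LYP-D3(BJ)/def2-TZVP: it moves by +0.6 kcal/mol. Eight of ten of the 49 steps of its class computed alike show a move between +0.3 kcal/mol and +1.0 kcal/mol, with a median of +0.5 kcal/mol: this step lies inside that span. A small median move, +0.5 kcal/mol: what counts on a next step of this class computed alike is the allowance, 0.5 kcal/mol around the barrier at B3LYP-D3(BJ)/def2-SVP with the median added: it held in eight of ten or more of these steps. For this step the sum is 12.2 kcal/mol and the barrier at B3LYP-D3(BJ)/def2-TZVP 12.3 kcal/mol: 0.1 kcal/mol apart, within the allowance; with nothing added the two barriers lie 0.6 kcal/mol apart; this step is itself among the 49 steps counted.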